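Start with the bonds to be made and broken in `C[C:1]1(C)[CH:8]=[CH:6][CH:5]=[C:2](c2ccccc2F)[S:7]1>>C[C:1](C)=[CH:8]/[CH:6]=[CH:5]\[C:2](c1ccccc1F)=[S:7]`: S7-C1 breaks, and the double bonds change places along the carbon chain. The step drawn here, read from left to right, is a six-electron ring opening of a 2H-thiopyran, in which the bond from sulfur to the saturated ring carbon breaks, to an open-chain thiocarbonyl compound with a cis middle double bond.

The starting material has a six-membered ring of one sulfur and five carbons, running S7, C1, C8, C6, C5, C2 and back to sulfur. C1 carries two methyl groups and is joined to S7 and C8. C2 is the other carbon on sulfur, and it carries a phenyl group with fluorine at the ortho position. C8, C6 and C5 each carry one hydrogen. The ring has two carbon-carbon double bonds as drawn, C8-C6 and C5-C2, with the single bond C6-C5 between them. Sulfur has two single bonds, to C1 and C2.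

With S7-C1 gone, the ring is open. S7-C2 rises to a double bond, and sulfur is now a terminal atom, bonded to C2 alone. C1-C8 rises to a double bond, which makes C1 a chain end carrying its two methyl groups. C6-C5 rises to a double bond in the middle of the chain. C8-C6 drops to a single bond, and C5-C2 drops to a single bond.

Both barriers are electronic energies in the gas phase, counted from the reactant at its lowest located minimum, on geometries from B3LYP-D3(BJ)/def2-SVP. This step's barrier is 31.2 kcal/mol at M06-2X/def2-TZVP and 32.3 kcal/mol at ωB97M-V/def2-TZVP: it moves by +1.1 kcal/mol. Of its class 290 steps are computed alike: for them that move has a median of +1.2 kcal/mol, and eight of ten lie between +0.8 kcal/mol and +1.4 kcal/mol: this step lies inside that span. For a next step of this class computed alike, add the class's median to its barrier at M06-2X/def2-TZVP and allow 0.4 kcal/mol either way for the barrier at ωB97M-V/def2-TZVP: eight of ten or more of the steps counted came within the allowance. Left as it stands, this step's 31.2 kcal/mol at M06-2X/def2-TZVP lies 1.1 kcal/mol from its barrier at ωB97M-V/def2-TZVP; with the median added the sum reads 32.4 kcal/mol and misses by 0.1 kcal/mol: within the allowance. This step belongs to the 290 steps counted.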